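What do the drawn structures alone show? The hydrogen member starts from `C[C:3]1=[N:4][C:8](=O)[NH:7]C1`, the methyl member from `C[C:3]1=[N:4][C:8](=O)[N:7](C)C1`. Each is a five-membered ring in which N7 is bonded to the carbonyl carbon C8 and to a methylene carbon, while C3 bears a methyl group and a double bond to N4. The whole change is `C[C:3]1=[N:4][C:8](=O)[NH:7]C1>>C[C:3]1([N:4]=[C:8]=O)C[NH:7]1`. N7-C3 forms and N7-C8 breaks, so a three-membered ring closes and an isocyanate arm is left on C3. The four reacting atoms make a ring of four at the transition state. The varied group sits on N7 itself, the one atom that takes part in both of these bonds.

What would one say about the barrier with only this in hand? The forecaster pictured N7 at the transition state as an atom with positive character, since it would be partly bonded to both C3 and C8. It reasoned that a methyl group should stabilise such a nitrogen and should sharpen the lone pair that attacks C3. Against this, the forecaster thought the methyl group would strengthen the amide-type conjugation of the reactant. The forecaster expected the electronic help to outweigh that cost and the methyl member to have the lower barrier.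

An energy is now needed, and its convention has to be known: what follows is electronic energy at ωB97M-V/def2-TZVP on geometries from B3LYP-D3(BJ)/def2-SVP in the gas phase wherever nothing else is named, with each barrier counted from the minimum at the reactant end of the path. On the order of the two barriers: the blind forecast that the methyl member would have the lower barrier holds: the barrier in electronic energy above the minimum at the reactant end of the path at ωB97M-V/def2-TZVP//B3LYP-D3(BJ)/def2-SVP in the gas phase for the hydrogen member, 67.3 kcal/mol, is higher than that for the methyl member, 65.8 kcal/mol. How wide is the difference? The calculation gives that the barrier in electronic energy above the minimum at the reactant end of the path at ωB97M-V/def2-TZVP//B3LYP-D3(BJ)/def2-SVP in the gas phase of the methyl member lies 1.5 kcal/mol below that of the hydrogen member. On the size of the gap: the blind forecast of 2.0 kcal/mol for the gap by which the methyl member would lie below the other, both barriers taken in electronic energy above the minimum at the reactant end of the path at ωB97M-V/def2-TZVP//B3LYP-D3(BJ)/def2-SVP in the gas phase, came out 0.5 kcal/mol too large, which counts as a hit.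

What has to be known next about the two saddle points? For bond orders and charges, the charges are IAO charges and the bond orders are of Wiberg's kind, in the IAO basis, at B3LYP-D3(BJ)/def2-SVP. On the place of the saddle point along the path, the transition state is central in both members. For N7-C3, N7-C8 and their neighbours, the calculation finds that the two members are about the same in the mean share of their change in bond order that the two forming and breaking bonds have made, the charge on C3, the charge on C8 and the synchronicity, all at the transition state. What does differ sits on the substituted atom: the charge on N7 at the transition state of the methyl member, -0.19 e, is more positive than that at the transition state of the hydrogen member, -0.36 e. Where does the step end? The calculation gives that the reaction energy in electronic energy between the minima at the two ends of the path at ωB97M-V/def2-TZVP//B3LYP-D3(BJ)/def2-SVP in the gas phase for the methyl member, 33.7 kcal/mol, is higher than that for the hydrogen member, 30.8 kcal/mol. Does the geometry's own level tell of the same two barriers? There the calculation gives a barrier of 69.0 kcal/mol in electronic energy above the minimum at the reactant end of the path at B3LYP-D3(BJ)/def2-SVP in the gas phase for the hydrogen member. Beside it stands a barrier of 67.3 kcal/mol in electronic energy above the minimum at the reactant end of the path at B3LYP-D3(BJ)/def2-SVP in the gas phase for the methyl member.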